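`C[C@@H:7]1[C:1](=O)[CH:4]=[C:9]1C=O`

C1-C7, C1-C4, C4-C9 and C9-C7 are the bonds that have to change in `C[C@@H:7]1[C:1](=O)[CH:4]=[C:9]1C=O>>C/[CH:7]=[C:9](/C=O)[CH:4]=[C:1]=O`.

The step drawn here, read from left to right, is an electrocyclic ring opening of a cyclobutenone to a vinylketene.

The left side is a four-membered carbon ring holding a ketone and one ring double bond. The right side is an open chain that ends in a ketene. C1-C7 breaks, and this opens the ring. C1-C4 rises to a double bond, which makes the ketene end of the chain. C9-C7 rises to a double bond as well, and C4-C9 drops to a single bond. Both new double bonds lie between atoms already joined in the ring, so no new link between separate atoms appears. C1 is the ketone carbon, and C4 carries one hydrogen. C9 carries the formyl group. C7 carries a methyl group and one hydrogen, and it is a stereocentre on the left side only. On the right side, the new double bond C9-C7 is drawn with the methyl group and the formyl group on opposite sides.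

Throughout this class one molecule becomes another; both reaction energies are differences between the reactant and the product, each at its lowest located minimum, product side less reactant side; geometries, harmonic frequencies and energies are all computed at B3LYP-D3(BJ)/def2-SVP in the gas phase. This step's reaction energy is -13.6 kcal/mol in electronic energy and -14.4 kcal/mol with zero-point energy: a correction of -0.8 kcal/mol. Every vibration keeps some energy even at absolute zero, its zero-point energy; the number of molecules stays the same, so no free motion is traded for vibration: the correction comes from vibrations that have grown stiffer or softer. Over 14,077 computed steps of every class in which one molecule becomes another (up to 26 non-hydrogen atoms), 0.0 kcal/mol is the median correction, and from -0.9 kcal/mol to +1.8 kcal/mol lie four in five; for any such step of a class not counted here the electronic reaction energy stands as the estimate; margin 1.8 kcal/mol. Set apart as this class, 919 counted steps show a median correction of -1.0 kcal/mol, with -1.3 kcal/mol to -0.6 kcal/mol for four in five; the step told here stands inside that range. With the class known, take 1.0 kcal/mol off a further step's electronic reaction energy to get the one with zero-point energy, with a margin of 0.4 kcal/mol, as far as that range reaches from the median; the margins told here describe the correction's spread, not the reaction energy's accuracy. On this step the coarser rule adds nothing: -13.6 kcal/mol against -14.4 kcal/mol computed, 0.8 kcal/mol apart, inside the coarser rule's margin of 1.8 kcal/mol. By the class's median, -13.6 kcal/mol less 1.0 kcal/mol, the estimate for this step is -14.6 kcal/mol: a gap of 0.2 kcal/mol to the computed -14.4 kcal/mol, inside the class's margin of 0.4 kcal/mol; on this step the class's rule is the closer of the two.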